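Read from the drawing, `Cl[C:7]1=[CH:8]C[CH:6]=[CH:3]1.CC/[CH:2]=[N:4]/C>>CC[C@@H:2]1[C@@H:6]2C[C@@H:8]([C:7](Cl)=[CH:3]2)[N:4]1C` puts a chlorine on C7, directly beside the reacting carbon C8, while the other reacting ring carbon, C6, carries hydrogen and is joined to C8 through a methylene group. On the open-chain partner, an ethyl group stands on C2 and a methyl group on N4. Two bonds form, C6-C2 and C8-N4. C7-C8 drops to a single bond, C6-C3 drops to a single bond, C2-N4 drops to a single bond, and C3-C7 rises to a double bond. The five-membered ring of the reactant stays in the product, now bridged across C6 and C8 by the pair C2 and N4, and the chlorine remains on C7. As drawn, from left to right, this step is a hetero-Diels-Alder reaction of a diene with a heterodienophile. At the saddle point the reacting atoms form a ring of six atoms, in the exo arrangement. The saddle point and the minima on both sides were optimised at B3LYP-D3(BJ)/def2-SVP, and every other level here is a single point on those geometries. How high does the barrier stand at each level, and what reaction energy belongs to each?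

Unless the sentence names something else, read every energy as electronic energy at B3LYP-D3(BJ)/def2-SVP in the gas phase and every barrier as measured from the separated molecules. For the level of the geometries, the calculation gives a barrier of 19.9 kcal/mol above the separated molecules, in electronic energy at B3LYP-D3(BJ)/def2-SVP in the gas phase. The single points begin with a barrier of 30.1 kcal/mol above the separated molecules, in electronic energy at B3LYP/6-31G(d)//B3LYP-D3(BJ)/def2-SVP in the gas phase. Next comes a barrier of 17.4 kcal/mol above the separated molecules, in electronic energy at PBE0-D3(BJ)/def2-SVP//B3LYP-D3(BJ)/def2-SVP in the gas phase. The counterpart of that level with a second basis set yields a barrier of 20.7 kcal/mol above the separated molecules, in electronic energy at PBE0-D3(BJ)/def2-TZVP//B3LYP-D3(BJ)/def2-SVP in the gas phase. The remaining pair opens with a barrier of 23.3 kcal/mol above the separated molecules, in electronic energy at ωB97X-D/def2-SVP//B3LYP-D3(BJ)/def2-SVP in the gas phase. It closes with a barrier of 24.8 kcal/mol above the separated molecules, in electronic energy at ωB97M-V/def2-TZVP//B3LYP-D3(BJ)/def2-SVP in the gas phase.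

Now the two ends of the step. The level of the geometries yields a -17.7 kcal/mol reaction energy between the separate, relaxed molecules of the two sides, in electronic energy at B3LYP-D3(BJ)/def2-SVP in the gas phase. The single points, in the order used for the barriers, open with a -6.9 kcal/mol reaction energy between the separate, relaxed molecules of the two sides, in electronic energy at B3LYP/6-31G(d)//B3LYP-D3(BJ)/def2-SVP in the gas phase. Next stands a -26.9 kcal/mol reaction energy between the separate, relaxed molecules of the two sides, in electronic energy at PBE0-D3(BJ)/def2-SVP//B3LYP-D3(BJ)/def2-SVP in the gas phase. The second basis set of that pair brings a -20.9 kcal/mol reaction energy between the separate, relaxed molecules of the two sides, in electronic energy at PBE0-D3(BJ)/def2-TZVP//B3LYP-D3(BJ)/def2-SVP in the gas phase. The remaining pair consists of a -24.2 kcal/mol reaction energy between the separate, relaxed molecules of the two sides, in electronic energy at ωB97X-D/def2-SVP//B3LYP-D3(BJ)/def2-SVP in the gas phase, and then a -18.9 kcal/mol reaction energy between the separate, relaxed molecules of the two sides, in electronic energy at ωB97M-V/def2-TZVP//B3LYP-D3(BJ)/def2-SVP in the gas phase.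

How far, then, does each barrier lie from the value at the level of the geometries? For the opening single point, with B3LYP-D3(BJ)/def2-SVP as the reference, B3LYP/6-31G(d)//B3LYP-D3(BJ)/def2-SVP gives a barrier, counted from the separated molecules, that is 10.2 kcal/mol higher, in electronic energy in the gas phase. For the next one, with B3LYP-D3(BJ)/def2-SVP as the reference, PBE0-D3(BJ)/def2-SVP//B3LYP-D3(BJ)/def2-SVP gives a barrier, counted from the separated molecules, that is 2.5 kcal/mol lower, in electronic energy in the gas phase. With its second basis set, with B3LYP-D3(BJ)/def2-SVP as the reference, PBE0-D3(BJ)/def2-TZVP//B3LYP-D3(BJ)/def2-SVP moves the barrier, counted from the separated molecules, by no more than 0.8 kcal/mol, in electronic energy in the gas phase: the two values count as about the same. In the remaining pair, with B3LYP-D3(BJ)/def2-SVP as the reference, ωB97X-D/def2-SVP//B3LYP-D3(BJ)/def2-SVP gives a barrier, counted from the separated molecules, that is 3.4 kcal/mol higher, in electronic energy in the gas phase. For the closing level, with B3LYP-D3(BJ)/def2-SVP as the reference, ωB97M-V/def2-TZVP//B3LYP-D3(BJ)/def2-SVP gives a barrier, counted from the separated molecules, that is 4.9 kcal/mol higher, in electronic energy in the gas phase.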